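What could the forecaster see? The two drawn structures, the bonds that change, the level and the medium. What could it not see? Any number from the calculation. I hold to that split.

I read the structures for myself. The reactant is `C=[C:1]([CH:9]=[O:3])[C:6](=O)O`. The product is `C=[C:1]=[CH:9][O:3][C:6](=O)O`. C1 carries a methylene group, the formyl carbon C9 and the carboxyl carbon C6. O3 is the formyl oxygen on C9. In the product C6 sits on O3. So C6-C1 breaks. And C6-O3 forms. C9-C1 rises to a double bond. C9-O3 drops to a single bond. The reacting atoms C1, C9, O3 and C6 make a ring of four atoms at the saddle point. That much is plain from the drawing.

Now the forecaster's reasoning. The forecaster pictured a shift of the carboxyl group within a ring of four. The forecaster judged that such a shift would have poor orbital overlap. It therefore expected a costly step. The forecaster thought that the oxygens on C6 could stabilise positive character there. The forecaster held that O3 would be nucleophilic enough to capture C6. The forecaster reasoned that the reactant would give up its conjugation, so the product should be the poorer side in energy. The forecaster inferred that the transition state should look like the product. It expected the breaking bond to be stretched yet still interacting. It expected the forming bond to be a partial one.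

I turn to the saddle point. Geometry comes before energy. The calculation gives 1.63 Å for C6-O3 and 2.04 Å for C6-C1 at the transition state.

Next I want bond orders, and I fix what they mean: the charges are IAO charges and the bond orders are of Wiberg's kind, in the IAO basis, at B3LYP-D3(BJ)/def2-SVP on the data set's geometries. The calculation gives a C6-O3 bond order of 0.59 at the transition state and a C6-C1 bond order of 0.37. The two bonds inside the ring that stay bonded show a C9-C1 bond order of 1.43 and a C9-O3 bond order of 1.35. On how far each has come: C6-O3 has made 57% of its change in bond order, and C6-C1 has made 60% of its change in bond order. For the pair, the two forming and breaking bonds have made 59% of their change in bond order on average.

The charges are my next stop. The calculation puts C6 with a charge of 0.60 e, C1 with a charge of -0.18 e and O3 with a charge of -0.31 e.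

Now I need energies, and their convention: the level is B3LYP-D3/TZVP in the gas phase and the energies are given in electronic energy, unless something else is named; a barrier is counted from the reactant as the data set optimised it on its own. The energies are the RGD1 data set's own, at B3LYP-D3/TZVP; the set assigned the saddle point to this reaction with a trained classifier and reports no path followed from it at a DFT level; bond orders and charges are ours, at B3LYP-D3(BJ)/def2-SVP on the data set's geometries. The calculation gives a 75.2 kcal/mol barrier in electronic energy at B3LYP-D3/TZVP in the gas phase (above the reactant as the data set optimised it on its own). Between the two sides it gives a reaction energy of 24.5 kcal/mol in electronic energy at B3LYP-D3/TZVP in the gas phase (between the molecules of the two sides, each as the data set optimised it on its own). For the way back it gives a 50.7 kcal/mol reverse barrier in electronic energy at B3LYP-D3/TZVP in the gas phase (above the product as the data set optimised it on its own).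

I go through the verdicts one at a time. On the height of the step: the blind forecast of 47.0 kcal/mol for the barrier in electronic energy at B3LYP-D3/TZVP in the gas phase (above the reactant as the data set optimised it on its own) came out 28.2 kcal/mol too low. On the look of the saddle point: the blind forecast that the transition state would be late does not hold: the transition state is central. On one of the two lengths: the blind forecast of 1.92 Å for C6-O3 at the transition state came out 0.29 Å too long. On the other length: the forecast of 2.10 Å for C6-C1 came out 0.06 Å too long, which counts as a hit.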